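Question: in the step `C[C:10]1=[CH:9][CH:11]=[C:7](C2CC2)[CH2:8][CH2:6]1.[CH:13]#[CH:12]>>C[c:10]1[cH:9][cH:11][c:7](C2CC2)[cH:8][cH:6]1.[CH2:13]=[CH2:12]`, which bonds change between which atoms, and what barrier does the calculation give? The two ring methylene carbons carry the hydrogens that transfer: C8, bearing H8, stands next to C7, which bears the cyclopropyl group, and C6, bearing H6, stands next to C10, which bears the methyl group. C6 and C8 are joined to each other in the six-membered ring of `C[C:10]1=[CH:9][CH:11]=[C:7](C2CC2)[CH2:8][CH2:6]1`, whose two double bonds, C10-C9 and C11-C7, are linked through C9-C11. The other reactant, `[CH:13]#[CH:12]`, is ethyne, with one hydrogen on each of C12 and C13 and a triple bond between them. The step drawn here, read from left to right, is a transfer of two hydrogens from a cyclohexadiene to an alkyne, drawn as one step. The C8-H8 and C6-H6 bonds break; H8 forms a new bond to C13, and H6 a new bond to C12. C13-C12 becomes a double bond in `C=C`, ethene, with two hydrogens on each carbon. In the ring, C8-C6, C8-C7, C6-C10 and C9-C11 gain double-bond character, and C10-C9 and C11-C7 lose double-bond character. New in `C[c:10]1[cH:9][cH:11][c:7](C2CC2)[cH:8][cH:6]1` is the benzene ring, where C6 and C8 now bear one hydrogen each. Counted from the separated molecules: electronic energies, gas phase, geometries from B3LYP-D3(BJ)/def2-SVP throughout. Between M06-2X/def2-TZVP and ωB97M-V/def2-TZVP this step's barrier moves by +0.4 kcal/mol: from 32.7 kcal/mol to 33.1 kcal/mol. In its class 46 steps are computed alike, median move 0.0 kcal/mol; between -0.4 kcal/mol and +0.6 kcal/mol fall eight of ten moves: this step lies inside that span. The class's median move is small, 0.0 kcal/mol, so it is the allowance that counts; what carries over to a next step computed alike is the barrier at M06-2X/def2-TZVP plus the class's median, with an allowance of 0.6 kcal/mol, as an estimate of the barrier at ωB97M-V/def2-TZVP: for eight of ten or more of the counted steps the allowance was enough. The bare distance between this step's two barriers is 0.4 kcal/mol; once the median is added the distance is 0.4 kcal/mol (the sum: 32.7 kcal/mol): within the allowance. This step does not belong to the 46 steps counted.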